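What can be read off the drawing before any number is trusted? In `C1CO[B:5]([CH2:1][CH:3]=[CH2:6])O1` boron B5 carries two oxygens of a five-membered ring and an allyl group, tied on through the methylene carbon C1. C3 stands next to C1, and the double bond runs from C3 to the methylene end C6. In `FC[CH:7]=[O:2]` the carbonyl carbon C7 carries a hydrogen and the fluoromethyl group, and its oxygen is O2. The whole change is `C1CO[B:5]([CH2:1][CH:3]=[CH2:6])O1.FC[CH:7]=[O:2]>>FC[C@@H:7]([CH2:6][CH:3]=[CH2:1])[O:2][B:5]1OCCO1`. Which bonds does it touch? C6-C7 forms, B5-O2 forms and C1-B5 breaks, while C3-C1 rises to a double bond, C6-C3 drops to a single bond and O2-C7 drops to a single bond.

What, then, is left to choose between? The list of bonds is the same on both paths. The reacting atoms form a ring of six atoms, a chair on one path and a boat on the other, and the products are drawn as `C=CC[C@H](CF)OB1OCCO1` from the chair path and `C=CC[C@@H](CF)OB1OCCO1` from the boat path. These are mirror images, and since the reactants are achiral, each path gives both.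

From the structures alone, the chair would be expected to keep the six atoms staggered. The boat would be expected to suffer eclipsing along the forming carbon-carbon bond. The forecaster reasoned that the forming bonds would be less well aligned in the boat. The forecaster thought that the fluorine would speed both paths roughly equally. The forecaster judged that the five-membered ring on boron would add no large difference between the two shapes. The forecaster expected that the chair path would have the lower barrier, and it reasoned that the gap would come mostly from the intrinsic preference of the six-atom array.

The level is ωB97M-V/def2-TZVP//B3LYP-D3(BJ)/def2-SVP in the gas phase and the energies are given in electronic energy, unless something else is named; a barrier is counted from the separated molecules. For the order of the two paths, the blind forecast that the chair path would have the lower barrier holds: the barrier in electronic energy above the separated molecules at ωB97M-V/def2-TZVP//B3LYP-D3(BJ)/def2-SVP in the gas phase on the chair path, 3.5 kcal/mol, is lower than that on the boat path, 10.2 kcal/mol. The blind forecast of 3.5 kcal/mol for the gap by which the chair path would lie below the other, both barriers taken in electronic energy above the separated molecules at ωB97M-V/def2-TZVP//B3LYP-D3(BJ)/def2-SVP in the gas phase, came out 3.2 kcal/mol too small.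

What does the comparison come to? The chair path is favoured over the boat path, of the paths computed, and the barrier in electronic energy above the separated molecules at ωB97M-V/def2-TZVP//B3LYP-D3(BJ)/def2-SVP in the gas phase of the boat path lies 6.7 kcal/mol above that of the chair path. Do the two paths differ at their far ends? The reaction energy in electronic energy between the separate, relaxed molecules of the two sides at ωB97M-V/def2-TZVP//B3LYP-D3(BJ)/def2-SVP in the gas phase on the chair path, -44.9 kcal/mol, and that on the boat path, -44.9 kcal/mol, are about the same.

Attention then belongs at the transition states, and a sceptic wants to know how far each has travelled. The bond orders are of Wiberg's kind, in the IAO basis and the charges are IAO charges, at B3LYP-D3(BJ)/def2-SVP. Start with the chair. The three forming and breaking bonds have made 33% of their change in bond order on average at the chair transition state, and the chair transition state is early. Which of the bonds is out in front there? B5-O2 is further along than C6-C7 at the chair transition state, and at the chair transition state, C1-B5 is less advanced than B5-O2. How evenly do the bonds move? The calculation has a synchronicity of 0.69 at the chair transition state.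

Now the same three questions for the boat. The three forming and breaking bonds have made 40% of their change in bond order on average at the boat transition state, and the boat transition state is central. At the boat transition state, B5-O2 is further along than C6-C7, and at the boat transition state, B5-O2 is further along than C1-B5. For the evenness, the calculation has a synchronicity of 0.74 at the boat transition state.

Set side by side, the mean share of their change in bond order that the three forming and breaking bonds have made at the chair transition state, 33%, is smaller than that at the boat transition state, 40%. What about the charges on the reacting atoms? The two paths are about the same in the charge on C6, the charge on C1, the charge on B5, the charge on O2 and the charge on C7, all at the transition state.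

One check remains: what do the two barriers come to at the level used for the geometries? The barrier in electronic energy above the separated molecules at B3LYP-D3(BJ)/def2-SVP in the gas phase on the chair path, -2.2 kcal/mol, is lower than that on the boat path, 3.6 kcal/mol.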